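`C[C@@:5]1([CH:3]=O)[CH:8]=[CH:7][CH:9]=[C:1]1Cl>>C[C:5]1=[C:1](Cl)[CH:9]=[CH:7][C@H:8]1[CH:3]=O`

`C[C@:5]1([CH:3]=O)[CH:8]=[CH:7][CH:9]=[C:1]1c1ccc(Cl)cc1>>C[C:5]1=[C:1](c2ccc(Cl)cc2)[CH:9]=[CH:7][C@@H:8]1[CH:3]=O`

As drawn, from left to right, either reaction is a [1,5]-sigmatropic shift of an acyl group around a cyclopentadiene ring.

In both the chloro member and the 4-chlorophenyl member, the reactant is built on a five-membered carbon ring, with the atoms C5, C8, C7, C9 and C1 in sequence. C5 is the saturated ring carbon and carries a methyl group and a formyl group, whose carbon is C3. The ring holds two double bonds, one between C8 and C7 and the other between C9 and C1. In both reactions C3-C8 forms and C3-C5 breaks in the same step, so the formyl group passes from C5 to its ring neighbour C8. In the ring, C5-C1 rises to a double bond and C7-C9 rises to a double bond; C8-C7 drops to a single bond and C9-C1 drops to a single bond. The one group that differs stands on C1: a chlorine atom in the chloro member, and in the 4-chlorophenyl member a benzene ring bonded to C1 and bearing chlorine on the carbon opposite that bond. C1 sits next to C5, the atom that loses its bond to C3, and C1 is at neither end of the bonds that form or break. Each product is again a cyclopentadiene, now with C8 as its saturated ring carbon, bearing one hydrogen and the formyl group, with the methyl group on C5 and the varied group on C1.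

The barriers are given in electronic energy, all of them at B3LYP-D3(BJ)/def2-SVP; both media use one set of geometries, optimised in the gas phase; for either member a barrier is the height above the reactant at its lowest located minimum; which barrier is the lower is said only for gaps over 1.0 kcal/mol. The chloro member's barrier stands at 14.0 kcal/mol and the 4-chlorophenyl member's at 15.3 kcal/mol in the gas phase: the two lie 1.3 kcal/mol apart, and the chloro member has the lower barrier. In a conductor-like polarizable continuum model of toluene one finds a barrier of 14.2 kcal/mol for the chloro member and of 15.4 kcal/mol for the 4-chlorophenyl member: the two lie 1.2 kcal/mol apart, and the chloro member has the lower barrier. Going from the gas phase to the conductor-like model of toluene, the barrier of the chloro member moves by +0.2 kcal/mol, that of the 4-chlorophenyl member by +0.1 kcal/mol; with its sign, as the 4-chlorophenyl member's barrier less the chloro member's, the gap reads +1.3 kcal/mol and then +1.2 kcal/mol: a move of 0.1 kcal/mol. For the 119 pairs counted in this class, which 98 reactions make up, a gap moves by 0.1 kcal/mol in the median where a barrier moves by 0.2 kcal/mol (sizes alone), and by 0.3 kcal/mol or less in eight pairs of ten; of the 33 pairs whose gap is called in the gas phase, the order in the conductor-like model of toluene is the same in 29, the reverse in none and too close to call in 4; this pair is one of those counted. If a further pair of this class is in question, what the gap is in the gas phase serves as the estimate in the conductor-like model of toluene, and eight of ten stay within 0.3 kcal/mol of that; against a gap's 0.1 kcal/mol, a barrier's own median move is 0.2 kcal/mol: twice as much or more; these numbers are on the change of medium alone, not on how true the continuum model is. For this pair the gap's move is 0.1 kcal/mol: within the 0.3 kcal/mol that covers eight cases of ten; the pair's order holds: the chloro member has the lower barrier in the gas phase and in the conductor-like model of toluene.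

How often such an estimate holds was counted on some computed cases of the class; for further cases it may hold less often.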